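`C=[C:5](O[C:3](N)=[O:9])[CH:4]=O`

In this molecule C5 carries a terminal methylene group, the formyl carbon C4 and an oxygen atom, and that oxygen links C5 to C3, which carries an amino group and the carbonyl oxygen O9: `C=[C:5](O[C:3](N)=[O:9])[CH:4]=O>>C=[C:5]1O[C:3]1(N)[O:9][CH:4]=O`. This step is classed by the bonds that change in it: a carbon-carbon bond forms, a carbon-oxygen bond forms, a carbon-carbon bond breaks and a carbon-oxygen double bond becomes a single bond; the other members are steps that start from one molecule, taken from two public data sets and computed anew, that share this pattern. The class takes in which changing bonds share an atom and leaves out all else in a structure; in size the members go up to 10 non-hydrogen atoms. The starting molecule is an open chain, an aldehyde and a carbamate in one: C4 is the aldehyde carbon with its hydrogen and its own oxygen, and C3 is the carbamate carbon. C5-C4 breaks, which takes the formyl group off C5. C4-O9 forms, which puts that formyl group on the carbonyl oxygen of the carbamate. C3-O9 drops to a single bond. C3-C5 forms between two carbons that the reactant links through the bridging oxygen alone. At the saddle point the reacting atoms C3, O9, C4 and C5 form a ring of four atoms. The product `C=[C:5]1O[C:3]1(N)[O:9][CH:4]=O` is new in two places: a three-membered ring of C3, C5 and the bridging oxygen, with the methylene end outside the ring on C5, and a formate ester, whose oxygen O9 sits on C3. C3 now bears the amino group as well as O9 and its two ring partners. Electronic energies in the gas phase, barriers from the minimum at the reactant end of the path; both levels on geometries from B3LYP-D3(BJ)/def2-SVP. At B3LYP/def2-SVP this step's barrier is 84.5 kcal/mol, at B3LYP-D3(BJ)/def2-SVP 84.6 kcal/mol: a move by +0.1 kcal/mol. For that change the class's median is -0.1 kcal/mol over 119 steps computed alike; eight of ten lie between -1.0 kcal/mol and +0.4 kcal/mol; this step lies inside that span. A small median move, -0.1 kcal/mol: the allowance is what to mind; for a next step computed alike expect the barrier at B3LYP-D3(BJ)/def2-SVP within 0.9 kcal/mol of its barrier at B3LYP/def2-SVP plus the class's median: of the steps counted, eight of ten or more bear that out. Left as it stands, this step's 84.5 kcal/mol at B3LYP/def2-SVP lies 0.1 kcal/mol from its barrier at B3LYP-D3(BJ)/def2-SVP; with the median added the sum reads 84.4 kcal/mol and misses by 0.2 kcal/mol: within the allowance; here the barrier at B3LYP/def2-SVP taken as it is lies nearer than the sum. This step is itself among the 119 steps counted.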